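`O=[c:6]1[o:5][c:9](-c2ccc(-c3ccco3)cc2)[n:4][s:2]1`

Two bonds have to be broken here, C9-O5 and S2-C6, and the drawing asks us to make no new bond between atoms that start apart. Let us put the whole reaction on the board: `O=[c:6]1[o:5][c:9](-c2ccc(-c3ccco3)cc2)[n:4][s:2]1>>O=[C:6]=[O:5].c1coc(-c2ccc([C:9]#[N+:4][S-:2])cc2)c1`. As drawn, from left to right, this step is a loss of carbon dioxide from a 1,3,4-oxathiazol-2-one to a nitrile sulfide.

Now we read the left side slowly. The reactant is a five-membered ring with a carbonyl group in it. Going round it we meet S2, C6, O5, C9 and N4, and N4 is bonded back to S2. C6 carries the carbonyl oxygen, so it is bonded to three atoms: S2, O5 and that oxygen. C9 is bonded to O5 and N4 and carries a benzene ring, and that benzene ring has a furan ring at its para position.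

Now the right side. C6 and O5 have left as a separate molecule, joined by a double bond, with the carbonyl oxygen still on C6. The other molecule keeps the benzene and furan rings on C9. There C9 and N4 are joined by a triple bond, and N4 is bonded to S2, with a positive formal charge on N4 and a negative formal charge on S2. So cutting C9-O5 and S2-C6 splits the ring into these two molecules.

Before we follow these two bonds we fix our terms. Barriers are counted from the minimum at the reactant end of the path; unless something else is named they are given in electronic energy, in the gas phase, at B3LYP-D3(BJ)/def2-SVP. Bond orders are Wiberg bond orders in the IAO basis.

We keep our eyes on C9-O5 and S2-C6. In the calculation, at 1% of the stretch of the path in which the bonds change the electronic energy at B3LYP-D3(BJ)/def2-SVP in the gas phase is 6.1 kcal/mol above the minimum at the reactant end of the path, with C9-O5 at 1.46 Å (bond order 0.96), S2-C6 at 1.84 Å (0.98).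

Where does the transition state lie in the breaking of C9-O5 and S2-C6? The transition state comes at 48% of the stretch of the path in which the bonds change, and judged by how far the bond changes have come, the transition state is late.

Do C9-O5 and S2-C6 change together, or one after the other? Along the path S2-C6 lags behind C9-O5.

At what point of the stretch does each of C9-O5 and S2-C6 reach the middle of its change? C9-O5 reaches half of its change at 32% of the stretch of the path in which the bonds change, and S2-C6 reaches half of its change at 48% of that stretch.

Which of C9-O5 and S2-C6 has come further at the transition state? C9-O5 is further along than S2-C6 at the transition state.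

Now C9-O5 and S2-C6 once more, on the computed path: at 49% of the stretch of the path in which the bonds change the electronic energy at B3LYP-D3(BJ)/def2-SVP in the gas phase is 33.5 kcal/mol above the minimum at the reactant end of the path, with C9-O5 at 2.07 Å (bond order 0.25), S2-C6 at 2.20 Å (0.51). At 49% of that stretch the path is not yet at its end: the energy there lies 25.1 kcal/mol above the minimum at the product end of the path. The step as a whole carries an 8.4 kcal/mol reaction energy in electronic energy between the minima at the two ends of the path at B3LYP-D3(BJ)/def2-SVP in the gas phase.

How high is the barrier that the step has to cross? The calculation gives a barrier of 33.5 kcal/mol in electronic energy above the minimum at the reactant end of the path at B3LYP-D3(BJ)/def2-SVP in the gas phase. Beside it stands a barrier of 41.3 kcal/mol in electronic energy above the minimum at the reactant end of the path at ωB97M-V/def2-TZVP//B3LYP-D3(BJ)/def2-SVP in the gas phase.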